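`C=C([C:3](O)=[O:4])[CH:1]=[C:9](N)[NH2:8]`

Let us draw the ring of atoms in which the bonds change, and walk round it: C1, C3, O4, H8, N8, C9, and back to C1. At the saddle point the reacting atoms form a ring of six atoms. The starting material is `C=C([C:3](O)=[O:4])[CH:1]=[C:9](N)[NH2:8]`, and what we want to reach is `[H]/[N:8]=[C:9](\N)[CH:1]1C(=C)[C:3]1(O)[OH:4]`.

Now we read the changes off the drawings. C1 is the carbon that carries a hydrogen and is doubly bonded to C9, the carbon with the two amino groups. C3 is the acid carbon, with its hydroxyl group and the doubly bonded O4. C3-C1 forms. Both carbons already hang on the same carbon, the one that bears the terminal methylene group, so a three-membered carbon ring closes in the product. N8-H8 breaks, and O4-H8 forms, so H8 travels from nitrogen to oxygen and C3 ends up with two hydroxyl groups. C3-O4 drops to a single bond. C9-C1 drops to a single bond. C9-N8 rises to a double bond.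

That is the step as the structures give it. What is open is what it costs, and how the cost depends on the level that we ask. How high is the barrier at the level that found the geometries? What do the other levels say on the same structures? How do the two ends of the path stand to each other?

We need a convention before any energy goes on the board: unless something else is named, an energy here is an electronic energy at B3LYP-D3(BJ)/def2-SVP in the gas phase, and a barrier is counted from the minimum at the reactant end of the path.

For the climb the calculation gives the following: keeping the structures of the saddle point and of the minima on both sides as B3LYP-D3(BJ)/def2-SVP gave them, the barrier in electronic energy above the minimum at the reactant end of the path in the gas phase is 47.1 kcal/mol at B3LYP-D3(BJ)/def2-SVP, 47.0 kcal/mol at B3LYP/def2-SVP, 44.6 kcal/mol at M06-2X/def2-TZVP and 45.4 kcal/mol at ωB97M-V/def2-TZVP.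

Next we turn to the reaction energies. At the geometry's own level the calculation gives a reaction energy of 44.2 kcal/mol in electronic energy between the minima at the two ends of the path at B3LYP-D3(BJ)/def2-SVP in the gas phase. Then comes a reaction energy of 44.1 kcal/mol in electronic energy between the minima at the two ends of the path at B3LYP/def2-SVP//B3LYP-D3(BJ)/def2-SVP in the gas phase. After that the calculation gives a reaction energy of 39.3 kcal/mol in electronic energy between the minima at the two ends of the path at M06-2X/def2-TZVP//B3LYP-D3(BJ)/def2-SVP in the gas phase. The fourth entry is a reaction energy of 40.2 kcal/mol in electronic energy between the minima at the two ends of the path at ωB97M-V/def2-TZVP//B3LYP-D3(BJ)/def2-SVP in the gas phase.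

Now the shifts of the barrier, in the same order of levels. In electronic energy in the gas phase, the change from B3LYP-D3(BJ)/def2-SVP to B3LYP/def2-SVP//B3LYP-D3(BJ)/def2-SVP moves the barrier, counted from the minimum at the reactant end of the path, by 0.2 kcal/mol, which counts as about the same. In electronic energy in the gas phase, the change from B3LYP-D3(BJ)/def2-SVP to M06-2X/def2-TZVP//B3LYP-D3(BJ)/def2-SVP lowers the barrier, counted from the minimum at the reactant end of the path, by 2.6 kcal/mol. In electronic energy in the gas phase, the change from B3LYP-D3(BJ)/def2-SVP to ωB97M-V/def2-TZVP//B3LYP-D3(BJ)/def2-SVP lowers the barrier, counted from the minimum at the reactant end of the path, by 1.7 kcal/mol.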